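As drawn, the reaction `CCC/[CH:3]=[CH:7]\[CH2:5][B:8](C)C>>CCC[C@H:3]([CH:7]=[CH2:5])[B:8](C)C` carries a propyl chain on C3, a hydrogen on C7 and a dimethylboryl group on C5. As drawn, from left to right, this step is a 1,3-borotropic shift of an allylboron compound.

The reactant `CCC/[CH:3]=[CH:7]\[CH2:5][B:8](C)C` is an open chain with no ring. C3 and C7 share the double bond, and each of them bears one hydrogen. C3 holds the propyl chain, and C7 is joined to the methylene carbon C5. The drawing places the propyl chain and C5 on the same side of that double bond. C5 carries two hydrogens and the boron atom B8. B8 bears three carbon groups, the two methyl groups and C5, and it has no formal charge. The equation has one molecule on each side, and both contain the same atoms, eight carbons and one boron among them: the two structures are isomers.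

Four bonds change, all along the sequence of atoms B8, C5, C7, C3. B8-C5 breaks. B8-C3 forms, at the opposite end of the three-carbon unit. C5-C7 rises to a double bond, and C7-C3 drops to a single bond. The two methyl groups remain on boron, the propyl chain remains on C3, and each hydrogen remains on its carbon.

New in the product `[CH2:5]=[CH:7][C@@H:3](CCC)[B:8](C)C` are the boron-carbon bond at C3 and the vinyl group made up of C7 and C5, with C5 now a methylene end. C3 now bears a hydrogen, the propyl chain, the vinyl group and B8; these four different groups make it a stereocentre, with its configuration as drawn.

Both barriers count from the reactant at its lowest located minimum, at B3LYP-D3(BJ)/def2-SVP, with geometries and harmonic frequencies of that level, as an ideal gas at 298.15 K and 1 atm; in this class one molecule passes through the saddle point. From electronic to Gibbs free energy a barrier adds three changes: zero-point energy, thermal enthalpy, and entropy times minus the temperature. A correction of +3.0 kcal/mol leads from 17.1 kcal/mol in electronic energy to 20.1 kcal/mol in free energy. One molecule keeps its translation and nearly all its rotation: the entropy term alone comes to +3.1 kcal/mol. 131 reactions counted for the class: a median correction of +2.8 kcal/mol, four in five between +1.4 kcal/mol and +4.1 kcal/mol; here it lies inside that range. For a further reaction of the class: its electronic barrier plus 2.8 kcal/mol, margin 1.4 kcal/mol: enough in at least four of five counted reactions. Here: 19.9 kcal/mol by the sum, 20.1 kcal/mol by the calculation: 0.2 kcal/mol apart, inside the margin.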